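`CCC(=O)[N-:8][N+:6](C)=[CH2:2].C[C:3]#[CH:1]`

The forecaster thought of the acyl group on N8 the moment it saw `CCC(=O)[N-:8][N+:6](C)=[CH2:2].C[C:3]#[CH:1]>>CCC(=O)[N:8]1[N:6](C)[CH2:2][C:3](C)=[CH:1]1`. That group should pull electron density away from N8, and the dipole as a whole should end up electron-poor. Let us keep that thought on the board while we read the drawing.

As drawn, from left to right, this step is a 1,3-dipolar cycloaddition of an azomethine imine to an alkyne.

Partner A is `[CH2:2]=[N+:6](C)[N-:8]C(=O)CC`, which bears C2, N6 and N8, and partner B is `[CH:1]#[C:3]C`, which bears C1 and C3. Two bonds form, C2-C3 and N8-C1. C2-N6 drops to a single bond, and the triple bond of partner B ends as a double bond in the product. The product is a five-membered ring. A methyl group stands on N6 and another on C3.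

Now we follow the forecaster through the structures. It reasoned that the alkyne would feed the empty orbital of the dipole, whose largest lobe should sit on C2. The forecaster argued that the lone pair on N8 would be shared with the carbonyl group, and it judged N8 a sluggish nucleophile. The methyl group on C3 was expected to stabilize positive charge building at C3, but this premise was mistaken, since donation from C3 to C2 would leave that charge on C1. The forecaster pictured C2-C3 as the shorter of the two forming bonds at the transition state, with N8-C1 the longer one.

The height of the barrier came next. The forecaster reasoned that the unactivated alkyne would add cost, and it thought the lost conjugation in the dipole and the damped nitrogen would add more. The forecaster pictured both forming bonds still long at the saddle point, and it concluded that the transition state would be central.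

So we turn to the calculation and to the saddle point itself, which has a single imaginary frequency of 360i cm-1. Along the path the bonds change in one stage. Let us take the carbon side of the new ring. The optimised structure has C2-C3 at 2.25 Å at the transition state. The forecast of 2.20 Å for C2-C3 came out 0.05 Å too short, which counts as a hit. On the nitrogen side the calculation finds N8-C1 at 2.28 Å. The forecast of 2.42 Å for N8-C1 came out 0.14 Å too long, which counts as a hit. For scale, the finished ring has C2-C3 at 1.51 Å at the product end of the path and N8-C1 at 1.40 Å.

What is the motion across the saddle point? C2-C3 makes up 76% of the stretching of the two forming bonds in the imaginary mode, and N8-C1 makes up 24% of the stretching of the two forming bonds in the imaginary mode.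

How far have the bonds come at that point? Here by bond order is meant the Wiberg bond order in the IAO basis, by charge the IAO charge, at B3LYP-D3(BJ)/def2-SVP. The new bonds carry a bond order of 0.29 for C2-C3 at the transition state and a bond order of 0.25 for N8-C1. The old bonds of the two partners stand at a bond order of 1.44 for C2-N6 and a bond order of 2.54 for C3-C1. C2-C3 has made 29% of its change in bond order, and N8-C1 has made 22% of its change in bond order. On average the two forming bonds stand at 25% of their change in bond order. The blind forecast that the transition state would be central does not hold: the saddle point is early.

That leaves the energies, and we should fix our terms on the board. The setting, unless another is named: electronic energy, ωB97M-V/def2-TZVP//B3LYP-D3(BJ)/def2-SVP, the gas phase, with a barrier measured from the separated molecules. Over the whole step we have a -59.6 kcal/mol reaction energy in electronic energy between the separate, relaxed molecules of the two sides at ωB97M-V/def2-TZVP//B3LYP-D3(BJ)/def2-SVP in the gas phase. Next we ask what the saddle point costs each molecule, and the electronic distortion energy of partner B at B3LYP-D3(BJ)/def2-SVP in the gas phase, 8.7 kcal/mol, is smaller than that of partner A, 13.4 kcal/mol. Once bent into shape, the partners meet with an electronic interaction energy of -11.8 kcal/mol between the two distorted partners at the transition state at B3LYP-D3(BJ)/def2-SVP in the gas phase.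

For the climb itself we write down two figures. One is a barrier of 10.4 kcal/mol in electronic energy above the separated molecules at B3LYP-D3(BJ)/def2-SVP in the gas phase. The other is a barrier of 15.1 kcal/mol in electronic energy above the separated molecules at ωB97M-V/def2-TZVP//B3LYP-D3(BJ)/def2-SVP in the gas phase. The blind forecast of 19.0 kcal/mol for the barrier in electronic energy above the separated molecules at ωB97M-V/def2-TZVP//B3LYP-D3(BJ)/def2-SVP in the gas phase came out 3.9 kcal/mol too high.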